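The forecaster saw the structures and the bonds that change, and it saw no number of the calculation. The drawn step is `c1cc(C[CH:4]=[O+:5][BH3-:3])co1>>c1cc(C[CH2:4][O:5][BH2:3])co1`. On the left, O5 is doubly bound to C4 and singly bound to B3, with a formal positive charge on O5 and a formal negative charge on B3. B3 carries H3 and two further hydrogens, and C4 carries one hydrogen and a methylene group that links it to a furan ring. On the right, the former H3 stands on C4, O5 is singly bound to both C4 and B3, and neither atom has a formal charge. As drawn, H3-C4 forms and B3-H3 breaks. C4-O5 drops to a single bond in the same step.

The step drawn here, read from left to right, is a hydride shift from boron to carbon in the Lewis adduct of a borane and a carbonyl compound.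

The forecaster reasoned that the binding of O5 to B3 made C4 strongly electrophilic. It reasoned that the hydrogens on the anionic boron were hydridic. The forecaster judged the step strongly favorable in energy. The forecaster inferred an early transition state resembling the adduct. B3-H3 should be stretched only moderately at the saddle point, and H3-C4 should still be long. The forecaster argued that the shift was geometrically demanding but electronically well set up. It expected the barrier to be lower than for a neutral shift of this shape because the adduct was already high in energy.

The level is ωB97M-V/def2-TZVP//B3LYP-D3(BJ)/def2-SVP in the gas phase and the energies are given in electronic energy with zero-point energy, unless something else is named; a barrier is counted from the reactant at its lowest located minimum. The saddle point between the two ends shows a single imaginary frequency of 258i cm-1. The path runs in one stage. The climb to that saddle point comes out as a barrier of 12.7 kcal/mol in electronic energy with zero-point energy above the reactant at its lowest located minimum at ωB97M-V/def2-TZVP//B3LYP-D3(BJ)/def2-SVP in the gas phase. The blind forecast of 12.0 kcal/mol for the barrier in electronic energy with zero-point energy above the reactant at its lowest located minimum at ωB97M-V/def2-TZVP//B3LYP-D3(BJ)/def2-SVP in the gas phase came out 0.7 kcal/mol too low, which counts as a hit. The overall step carries a reaction energy of -37.0 kcal/mol in electronic energy with zero-point energy between the separate, relaxed molecules of the two sides at ωB97M-V/def2-TZVP//B3LYP-D3(BJ)/def2-SVP in the gas phase.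

The next question is the stretch of the boron-hydrogen bond, for which the calculation records B3-H3 measuring 1.22 Å at the reactant end of the path and then B3-H3 measuring 1.24 Å at the transition state. The forecast of 1.40 Å for B3-H3 came out 0.16 Å too long. On the carbon side, the computed path has H3-C4 measuring 1.10 Å at the product end of the path and H3-C4 measuring 2.11 Å at the transition state. The forecast of 1.50 Å for H3-C4 came out 0.61 Å too short. The motion across the saddle point involves both of these bonds. Of the stretching of the two forming and breaking bonds in the imaginary mode, H3-C4 makes up 99%.

Charges and bond orders describe the same structure in electronic terms, and the charges are IAO charges and the bond orders are of Wiberg's kind, in the IAO basis, at B3LYP-D3(BJ)/def2-SVP. For the carbon atom that receives the hydrogen, the calculation assigns C4 with a charge of 0.28 e at the reactant end of the path and then C4 with a charge of 0.33 e at the transition state. The boron atom has B3 with a charge of -0.25 e at the reactant end of the path and then B3 with a charge of -0.20 e at the transition state. The hydrogen between them has H3 with a charge of -0.02 e at the reactant end of the path and then H3 with a charge of -0.03 e at the transition state.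

The two bonds drawn as changing appear in the optimised saddle point as H3-C4 with a bond order of 0.05 and B3-H3 with a bond order of 0.89. Beside them stand C4-O5 with a bond order of 1.55 and B3-O5 with a bond order of 0.53. On the scale from one end of the path to the other, H3-C4 stands at 3% of its change in bond order, and B3-H3 stands at 8% of its change in bond order. On average the two forming and breaking bonds stand at 5% of their change in bond order. The two changes are related by a synchronicity of 0.55 at the transition state. B3-H3 and H3-C4 are about equally far along at the transition state. The blind forecast that the transition state would be early holds: this is an early transition state.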